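`O=[C:2]1[CH2:7][C@H:4](c2ncco2)[O:5]1`

Which of the bonds C7-C2, C4-O5, C7-C4 and O5-C2 break, and which gain double-bond character, in `O=[C:2]1[CH2:7][C@H:4](c2ncco2)[O:5]1>>O=[C:2]=[O:5].c1coc([CH:4]=[CH2:7])n1`? The step drawn here, read from left to right, is a loss of carbon dioxide from a beta-lactone ([2+2] cycloreversion to an alkene).

The reactant is a four-membered ring of C2, C7, C4 and O5, closed as a cyclic ester. C2 is the carbonyl carbon, with a double bond to an unlabelled oxygen outside the ring, and O5 is the ring oxygen. C7 is a methylene carbon joined to C2 and C4. C4 is a stereocentre bearing one hydrogen and an oxazole ring, attached through the ring carbon that stands between that ring's oxygen and nitrogen. Two bonds break, C7-C2 and C4-O5, and these lie opposite each other in the four-membered ring. O5-C2 rises to a double bond, and C2 ends as the central carbon of carbon dioxide, flanked by O5 and the unlabelled oxygen. C7-C4 rises to a double bond in the second product, an alkene. C7 is the terminal methylene carbon of that alkene, and C4 is its inner carbon, bearing the oxazole ring.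

Every barrier is taken from the reactant at its lowest located minimum; all barriers rest on electronic energies from B3LYP-D3(BJ)/def2-SVP; the structures are the gas-phase ones throughout, and a solvent model is laid on them in single-point calculations. From the gas phase to a conductor-like polarizable continuum model of toluene this step's barrier goes from 32.4 kcal/mol to 30.1 kcal/mol: the change of medium shifts the barrier by -2.3 kcal/mol. In the class as counted, 172 steps, a median shift of -2.1 kcal/mol is found, and a span of -3.5 kcal/mol to -0.3 kcal/mol for eight of ten; this step, itself counted, lies within that span. As for a further step of this class, to get the barrier in the conductor-like model of toluene, take 2.1 kcal/mol off the one in the gas phase; the margin on that is 1.8 kcal/mol, the span's greatest distance from the median; the margin speaks of the shift alone and leaves open whether the continuum model is right; more than half of the median shift is margin here (1.8 kcal/mol of 2.1 kcal/mol): the direction carries to a further step, the size much less so. On the present step 32.4 kcal/mol less 2.1 kcal/mol comes out at 30.3 kcal/mol; the calculation in the conductor-like model of toluene gives 30.1 kcal/mol; the two lie 0.2 kcal/mol apart, inside the margin; had nothing been taken off, 2.3 kcal/mol would lie between the two. With the geometries unchanged, a better level, ωB97M-V/def2-TZVP, gives this step a gas-phase barrier of 41.4 kcal/mol.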